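What the forecaster had to go on: the two structures, the bonds that change, the level and the medium, with none of the calculation's numbers. The reaction as drawn is `COC(=O)C[C:8]#[N+:4][S-:2].CCS[CH:3]=[CH2:9]>>CCS[C@@H:3]1[C:8](CC(=O)OC)=[N:4][S:2][CH2:9]1`.

As drawn, from left to right, this step is a 1,3-dipolar cycloaddition of a nitrile sulfide to an alkene.

Partner A is `COC(=O)C[C:8]#[N+:4][S-:2]`, which bears S2, N4 and C8, and partner B is `[CH2:9]=[CH:3]SCC`, which bears C3 and C9. Reading partner A from the left gives an ester group, a methylene, then C8 triple-bonded to N4, with S2 on N4 at the other end of the chain. The drawn formal charges are plus on N4 and minus on S2. In partner B an ethylthio group sits on C3, and C3 is double-bonded to the terminal carbon C9. Two bonds form, C8-C3 and S2-C9. C8-N4 goes from triple to double as drawn, and C3-C9 drops to a single bond. The product ring has five atoms, and the ester-bearing methylene and the ethylthio group both stay on it as substituents.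

Now the forecast, working only from those drawings. The forecaster judged the nitrile sulfide a fragile, high-energy dipole and expected a low barrier for it. The forecaster reasoned that the sulfur-carbon bond is long in the product and that sulfur reaches out over a long distance, so S2-C9 should stay stretched at the transition state. The forecaster thought that the ethylthio group on C3 and the methylene on C8 would obstruct the C8-C3 contact. It pictured both forming bonds stretched beyond their final lengths. The forecaster concluded that a low barrier and a strongly exothermic ring closure should mean an early transition state.

Time for energies. What follows is electronic energy at B3LYP-D3(BJ)/def2-TZVP on geometries from B3LYP-D3(BJ)/def2-SVP in the gas phase wherever nothing else is named, with each barrier counted from the separated molecules.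

How high is the climb? In the calculation, on the geometries optimised at B3LYP-D3(BJ)/def2-SVP, the saddle point's and those of the minima on both sides, the barrier in electronic energy above the separated molecules in the gas phase comes to 9.7 kcal/mol at M06-2X/def2-TZVP, 9.6 kcal/mol at ωB97X-D/6-311+G(d,p), 6.8 kcal/mol at ωB97X-D/def2-SVP and 6.1 kcal/mol at B3LYP-D3(BJ)/def2-TZVP. The blind forecast of 8.0 kcal/mol for the barrier in electronic energy above the separated molecules at B3LYP-D3(BJ)/def2-TZVP//B3LYP-D3(BJ)/def2-SVP in the gas phase lies 1.9 kcal/mol over the calculated value and counts as a hit. For the step as a whole, the calculation has a reaction energy of -44.5 kcal/mol in electronic energy between the separate, relaxed molecules of the two sides at B3LYP-D3(BJ)/def2-TZVP//B3LYP-D3(BJ)/def2-SVP in the gas phase.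

Next, the geometry of the saddle point. The optimised structure has a C8-C3 distance of 2.20 Å at the transition state. The forecast of 2.35 Å for C8-C3 is 0.15 Å longer than the calculated value and counts as a hit. At the sulfur end the same structure has an S2-C9 distance of 2.70 Å. The forecast of 2.50 Å for S2-C9 is 0.20 Å shorter than the calculated value. For scale, the closed ring shows a C8-C3 distance of 1.52 Å at the product end of the path and an S2-C9 distance of 1.85 Å.

What does it cost to bend the partners into that geometry? The electronic distortion energy of partner B at B3LYP-D3(BJ)/def2-SVP in the gas phase, 6.7 kcal/mol, is smaller than that of partner A, 17.6 kcal/mol. Against that cost stands an electronic interaction energy of -22.8 kcal/mol between the two distorted partners at the transition state at B3LYP-D3(BJ)/def2-SVP in the gas phase.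

Which orbital pair is the closer one? The gap from the HOMO of partner A to the LUMO of partner B at B3LYP-D3(BJ)/def2-SVP, 6.0 eV, is larger than the gap from the HOMO of partner B to the LUMO of partner A at B3LYP-D3(BJ)/def2-SVP, 5.3 eV.

On to the electrons. The charges are IAO charges and the bond orders are of Wiberg's kind, in the IAO basis, at B3LYP-D3(BJ)/def2-SVP. Sulfur starts with a charge of -0.12 e on S2 at the reactant end of the path and then carries a charge of 0.02 e on S2 at the transition state. Across the two molecules the calculation has a net charge of 0.02 e on partner A at the transition state and a net charge of -0.02 e on partner B at the transition state.

How far have the bonds come? The two forming bonds carry a bond order of 0.31 for C8-C3 at the transition state and a bond order of 0.29 for S2-C9. The two bonds losing order stand at a bond order of 2.17 for C8-N4 and a bond order of 1.60 for C3-C9. C8-C3 has covered 31% of the way to its product bond order, and S2-C9 has covered 29% of the way to its product bond order. On average the two forming bonds stand at 30% of their change in bond order, and the calculation adds a synchronicity of 0.97 at the transition state. Along the path the bonds change in one stage. The blind forecast that the transition state would be early holds: the saddle point is early. This step's reaction energy is better taken from ωB97M-V/def2-TZVP, which on the same geometries gives -54.7 kcal/mol.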